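`c1([nH]cc(C#Cc2ccccc2)c2c1cnc[n:8]2)=O.[Br:3][CH2:4]C=C`

A: My notes give one saddle point several barrier numbers; which of them is the barrier?

B: Take the bonds N8-C4 and C4-Br3 in `c1([nH]cc(C#Cc2ccccc2)c2c1cnc[n:8]2)=O.[Br:3][CH2:4]C=C>>c1cccc(C#Cc2c3[n+:8]([CH2:4]C=C)cncc3c([nH]c2)=O)c1.[Br-:3]`. N8-C4 forms, and C4-Br3 breaks. In the substrate N8 is a ring nitrogen that bears no substituent, and in the allyl bromide C4 is the methylene carbon holding Br3. In the product N8 carries the allyl group and the formal positive charge, and Br3 stands alone as the bromide anion. In kind, the step is a halide displacement at carbon by the ring nitrogen of a pyridine-type heteroarene.

One saddle point lies between these two sides, and the open matter is how its height is quoted. How high does it stand? In which kind of energy? Counted from where? Let us fix one setting and then vary it. The scale is gas-phase electronic energy, from the separated molecules, save where noted. Both geometries and energies rest on a neural network potential named OrbMol v2. The saddle point of our step carries a 29.4 kcal/mol barrier, in electronic energy, above the separate molecules. The path began from one starting conformer.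

Now go from the bare electronic energy to the next kind the calculation offers, free energy with its low modes treated after Grimme. That treatment counts each vibration as something between an oscillator and a free rotor, and the softer the vibration, the closer it stands to the rotor. Free energy (Grimme's treatment of low modes, 1 atm and 298 K) in place of electronic energy lifts the barrier from the separate molecules by 14.5 kcal/mol. The count then comes to a 43.9 kcal/mol barrier, in free energy, above the isolated molecules.

Next, the zero. Two reacting partners can be counted apart or once they have met, and what does that second choice do to the number? Back in electronic energy, the same saddle point carries a 36.1 kcal/mol barrier, in electronic energy, above the partners' complex. From the two partners' complex the electronic barrier is 6.7 kcal/mol higher than from the separated molecules. Free energy once more gives a 37.7 kcal/mol barrier, in free energy, above the complex of the two partners. The potential was built to copy ωB97M-V with def2-TZVPD.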